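What happens to this ammonium ylide, and which bond changes first?

Start with what sits around the reacting atoms in the drawing: `C[N+:8](C)([CH2-:5])[CH2:6][C@H:3](C)C#N>>C[N:8](C)[CH3:5].C[C:3](C#N)=[CH2:6]`. N8 bears a positive formal charge and two methyl groups. C5, a methylene end on N8, bears a negative formal charge. N8 is also bonded to the methylene carbon C6, and C6 is joined to C3. C3 holds a methyl group, a cyano group and H3.

As drawn, from left to right, this step is an alpha',beta elimination of a free ammonium ylide over five centres, the ylide carbon taking the beta hydrogen, giving an alkene and a tertiary amine.

From the two sides of the drawing, H3-C5 forms, H3-C3 breaks, C6-N8 breaks and C3-C6 rises to a double bond. What are the distances at the saddle point, and do all these changes keep pace?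

The starting structure has an H3-C3 distance of 1.11 Å at the reactant end of the path and a C6-N8 distance of 1.53 Å. The optimised transition state, with a single imaginary frequency of 255i cm-1, has 2.14 Å for H3-C5 and 1.13 Å for H3-C3 and 1.84 Å for C6-N8 at the transition state.

Lengths alone leave the progress of each bond open. For that question, bond orders are Wiberg bond orders in the IAO basis and charges are IAO charges, at B3LYP-D3(BJ)/def2-SVP. How far has each bond come? C6-N8 has made 34% of its change in bond order at the transition state. Of the two bonds to H3, H3-C3 and H3-C5 are about equally far along at the transition state, and H3-C5 has made 7% of its change in bond order at the transition state. The three forming and breaking bonds have made 16% of their change in bond order on average, and this is an early transition state. As for the sequence, along the path C6-N8 changes before H3-C5, and along the path H3-C3 and H3-C5 change together.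

Where does the charge go on the way to the saddle point? C5 has a charge of -0.67 e on C5 at the reactant end of the path, then a charge of -0.54 e on C5 at the transition state. C6 has a charge of -0.15 e on C6 at the reactant end of the path, then a charge of -0.26 e on C6 at the transition state.

How high is the climb? For energies, unless the sentence names something else, read every energy as free energy (low modes after Grimme, 1 M) at M06-2X/def2-TZVP on geometries from B3LYP-D3(BJ)/def2-SVP in the gas phase and every barrier as measured from the reactant at its lowest located minimum. The calculation gives a 10.3 kcal/mol barrier at M06-2X/def2-TZVP//B3LYP-D3(BJ)/def2-SVP in the gas phase, in free energy (low modes after Grimme, 1 M), above the reactant at its lowest located minimum.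

And where does the path finish? The step ends with the amine `CN(C)C` and the alkene `C=C(C)C#N` apart, at a reaction energy of -51.6 kcal/mol at M06-2X/def2-TZVP//B3LYP-D3(BJ)/def2-SVP in the gas phase, in free energy (low modes after Grimme, 1 M), between the separate, relaxed molecules of the two sides.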